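`CC[C:2](C)=[N+:8]=[N-:6].C[Se][CH:9]=[CH2:5]`

Notes to self on this one step, so I can rebuild it later from the drawings alone.

C2 is the carbon of the diazo unit, and it carries a methyl group, an ethyl group and no hydrogen. Next to it stands N8, the central nitrogen with the formal plus charge, and beyond that the terminal N6 with the formal minus charge. On the other reactant, C9 carries the methylseleno group and one hydrogen, and its double-bond neighbour C5 is a methylene end with two hydrogens. So one end of the alkene bears selenium and the other bears only hydrogen, and one end of the diazo unit is a carbon with two alkyl groups and the other a nitrogen with no substituent.

The step as drawn: `CC[C:2](C)=[N+:8]=[N-:6].C[Se][CH:9]=[CH2:5]>>CC[C@@:2]1(C)[N:8]=[N:6][CH2:5][C@H:9]1[Se]C`.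

Reading across, C2 ends up bonded to C9 and N6 ends up bonded to C5. C2-C9 forms and N6-C5 forms in the same step, C2-N8 drops to a single bond, and C9-C5 drops to a single bond. The pair N8 and N6 is drawn double on both sides of the arrow, and the formal charges are gone in the product. The product is a five-membered ring of three carbons and two nitrogens, running C2, N8, N6, C5, C9. In that ring, C5 is a methylene between N6 and C9, and the carbon with the methyl and ethyl groups stands next to the carbon with the selenium group. C2 and C9 are both stereocentres as drawn. No hydrogen moves and nothing leaves: every atom of both reactants is in the product. At the saddle point, the reacting atoms form a ring of five atoms.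

No structure was relaxed in a solvent: each number there rests on single points at the gas-phase geometries and is set against the gas phase; energies are electronic, at B3LYP-D3(BJ)/def2-SVP, the barrier counted from the complex of the two partners; 0.5 kcal/mol or less counts as about the same.

For the step as drawn, the calculation gives a barrier of 14.4 kcal/mol in the gas phase.

The methyl and ethyl groups on C2 and the selenium group on C9 stand outside the bonds that change.

For acetonitrile, the conductor-like model raises the barrier by 0.1 kcal/mol; SMD lowers it by 0.5 kcal/mol: both count as about the same as in the gas phase.

For toluene, the conductor-like model raises the barrier by 0.1 kcal/mol; SMD lowers it by 0.5 kcal/mol: both count as about the same as in the gas phase.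

In the conductor-like model the barrier comes out about the same in acetonitrile and in toluene: 0.0 kcal/mol apart.

By charge is meant the IAO charge.

The labelled atoms are C2, N8 and N6 of the diazo unit and C9 and C5 of the alkene; at them C2-C9 and N6-C5 form, C2-N8 and C9-C5 drop to single bonds, and N8-N6 is drawn double on both sides.

Signs aside, the labelled atoms bear 0.18 e less charge at the transition state than at the reactant end of the path.

In every 100 steps computed alike whose labelled atoms bear over 0.10 e less charge, signs aside, at the transition state, acetonitrile in the conductor-like model lowers the barrier in 31, raises it in 33 and leaves it about the same in 36: this step belongs to the 36 with about the same barrier; in SMD acetonitrile leaves this step's barrier about the same.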